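I start with the ring of atoms in which the bonds change. Here is the step as drawn: `N#CCS[C:5]([O:3][CH2:9][CH:4]=[CH2:2])=[S:1]>>N#CCS[C:5](=[O:3])[S:1][CH2:2][CH:4]=[CH2:9]`. At the saddle point the reacting atoms form a ring of six atoms, S1, C5, O3, C9, C4 and C2, and that ring is a boat.

Now I read the structures. S1 is doubly bonded to C5. O3 joins C5 to a three-carbon chain, C9, C4, C2, and the chain's double bond lies between C4 and C2. The sulfur that carries the cyano-bearing chain stands outside the ring. On the right, S1 holds the chain at C2, so S1-C2 forms. O3 has lost the chain, so O3-C9 breaks. C5-O3 rises to a double bond, and S1-C5 drops to a single bond. C9-C4 rises to a double bond, and C4-C2 drops to a single bond. I settle the name of the step now.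

As drawn, from left to right, this step is a concerted [3,3] rearrangement of an O-allylic thiono compound to the S-allylic thiolo compound.

Next, the geometries. The saddle point and the minima on both sides were optimised at B3LYP-D3(BJ)/def2-SVP in the gas phase. Every other level is a single point on those geometries. Three questions stay open for me. What does each other level do to the barrier? How high is the barrier at each level? Where does the product lie relative to the reactant at each level?

One convention comes before any number: read every energy as electronic energy at B3LYP-D3(BJ)/def2-SVP in the gas phase unless the sentence names something else, and every barrier as measured from the reactant at its lowest located minimum.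

I take the shifts now, one functional at a time.

From B3LYP-D3(BJ)/def2-SVP to PBE0-D3(BJ)/def2-TZVP//B3LYP-D3(BJ)/def2-SVP the barrier, counted from the reactant at its lowest located minimum, rises by 2.9 kcal/mol; both barriers are in electronic energy in the gas phase.

Next, from B3LYP-D3(BJ)/def2-SVP to ωB97M-V/def2-TZVP//B3LYP-D3(BJ)/def2-SVP the barrier, counted from the reactant at its lowest located minimum, rises by 5.2 kcal/mol; both barriers are in electronic energy in the gas phase.

The two remaining levels share one functional and differ in basis set. I take the triple-zeta-style name with diffuse functions in it, then the other.

From B3LYP-D3(BJ)/def2-SVP to ωB97X-D/6-311+G(d,p)//B3LYP-D3(BJ)/def2-SVP the barrier, counted from the reactant at its lowest located minimum, rises by 3.5 kcal/mol; both barriers are in electronic energy in the gas phase.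

Then, from B3LYP-D3(BJ)/def2-SVP to ωB97X-D/def2-SVP//B3LYP-D3(BJ)/def2-SVP the barrier, counted from the reactant at its lowest located minimum, rises by 6.0 kcal/mol; both barriers are in electronic energy in the gas phase.

That settles the shifts. I turn to the barriers themselves, in the same order, with the geometry's own level in front. The calculation gives the step a 21.3 kcal/mol barrier at B3LYP-D3(BJ)/def2-SVP in the gas phase, in electronic energy, above the reactant at its lowest located minimum. Next comes a 24.2 kcal/mol barrier at PBE0-D3(BJ)/def2-TZVP//B3LYP-D3(BJ)/def2-SVP in the gas phase, in electronic energy, above the reactant at its lowest located minimum. After that I write down a 26.5 kcal/mol barrier at ωB97M-V/def2-TZVP//B3LYP-D3(BJ)/def2-SVP in the gas phase, in electronic energy, above the reactant at its lowest located minimum. Then I have a 24.8 kcal/mol barrier at ωB97X-D/6-311+G(d,p)//B3LYP-D3(BJ)/def2-SVP in the gas phase, in electronic energy, above the reactant at its lowest located minimum. The row closes with a 27.3 kcal/mol barrier at ωB97X-D/def2-SVP//B3LYP-D3(BJ)/def2-SVP in the gas phase, in electronic energy, above the reactant at its lowest located minimum.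

One question is left, the product. I keep the same order. I begin with a -13.1 kcal/mol reaction energy at B3LYP-D3(BJ)/def2-SVP in the gas phase, in electronic energy, between the reactant and the product, each at its lowest located minimum. Next stands a -15.3 kcal/mol reaction energy at PBE0-D3(BJ)/def2-TZVP//B3LYP-D3(BJ)/def2-SVP in the gas phase, in electronic energy, between the reactant and the product, each at its lowest located minimum. Then I note a -14.5 kcal/mol reaction energy at ωB97M-V/def2-TZVP//B3LYP-D3(BJ)/def2-SVP in the gas phase, in electronic energy, between the reactant and the product, each at its lowest located minimum. After it comes a -15.4 kcal/mol reaction energy at ωB97X-D/6-311+G(d,p)//B3LYP-D3(BJ)/def2-SVP in the gas phase, in electronic energy, between the reactant and the product, each at its lowest located minimum. I end on a -13.4 kcal/mol reaction energy at ωB97X-D/def2-SVP//B3LYP-D3(BJ)/def2-SVP in the gas phase, in electronic energy, between the reactant and the product, each at its lowest located minimum.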